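The question is which bonds change in `C[C:2]1=[C:6](C(F)(F)F)[C@H:5]2[O:9][C:7](=O)[C@:11]1(Cl)[CH:3]=[CH:4]2>>O=[C:7]=[O:9].C[c:2]1[c:11](Cl)[cH:3][cH:4][cH:5][c:6]1C(F)(F)F` and how high the barrier of that step is.

The step drawn here, read from left to right, is a retro-Diels-Alder loss of carbon dioxide from the bicyclic adduct of a 2-pyrone and an alkyne.

The two bonds to break are C11-C7 and C5-O9; what has to be made is double-bond character in bonds that are already drawn. In the reactant, C5 and C11 are bridgehead carbons joined by three two-atom bridges. One bridge is the double bond C2-C6, with a methyl group on C2 and a trifluoromethyl group on C6; C2 is attached to C11 and C6 to C5. Another is the double bond C3-C4, with one hydrogen on each atom; C3 is attached to C11 and C4 to C5. The remaining bridge is a lactone unit: O9 is attached to C5, and C7, which carries the carbonyl oxygen, is attached to C11. C11 bears a chlorine atom and C5 a hydrogen atom.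

As C11-C7 and C5-O9 break, that lactone bridge leaves as carbon dioxide: O9-C7 rises to a double bond, and C7 now bears two doubly bonded oxygens. New in the other product is a benzene ring of C2, C11, C3, C4, C5 and C6. C11-C2, C11-C3, C4-C5 and C5-C6 gain double-bond character in it, C3-C4 and C2-C6 become ring bonds of it, and C11 and C5 each bear one substituent outside the ring, chlorine and hydrogen.

Counted from the reactant at its lowest located minimum: electronic energies, gas phase, geometries from B3LYP-D3(BJ)/def2-SVP throughout. +4.4 kcal/mol: by so much this step's barrier moves from B3LYP-D3(BJ)/def2-SVP, 14.0 kcal/mol, to ωB97M-V/def2-TZVP, 18.4 kcal/mol. That move has a median of +4.8 kcal/mol in its class (357 steps computed alike) and runs from +4.3 kcal/mol to +5.3 kcal/mol in eight of ten: this step lies inside that span. Take the barrier at B3LYP-D3(BJ)/def2-SVP of a next step computed alike and add the median of its class; the barrier at ωB97M-V/def2-TZVP should lie within 0.5 kcal/mol of that: in the class itself that held for eight of ten or more of the steps. With nothing added this step's barriers at B3LYP-D3(BJ)/def2-SVP and at ωB97M-V/def2-TZVP lie 4.4 kcal/mol apart; the sum with the median, 18.8 kcal/mol, is 0.4 kcal/mol off, within the allowance. This step is one of the 357 steps counted.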